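`C=CC[N:2]=[N+:5]=[N-:6].COCC[C:9]#[CH:4]>>C=CC[n:2]1[n:5][n:6][c:9](CCOC)[cH:4]1`

`C=CC[N:2]=[N+:5]=[N-:6].CCOC[C:9]#[CH:4]>>C=CC[n:2]1[n:5][n:6][c:9](COCC)[cH:4]1`

As drawn, from left to right, either reaction is a 1,3-dipolar cycloaddition of an azide to an alkyne.

The single change between the two reactions lies in the side chain of the alkyne: the methoxymethyl member has two methylene groups and then a methoxy group on C9, and the ethoxy member has one methylene group and then an ethoxy group on C9. Either chain holds three carbons and one oxygen. The azide is the same molecule in both reactions, allyl azide: N2 carries the allyl group, N5 is the central nitrogen with a formal positive charge, and N6 is the terminal nitrogen with a formal negative charge. Each alkyne is terminal, with its hydrogen on C4. Two new bonds form, N2-C4 and N6-C9, and no bond breaks as drawn. The changed chain is attached directly to C9, an atom that gains a bond. The carbon-carbon double bond of the allyl group is untouched in the drawing. Each product is a triazole, a five-membered ring of N2, N5, N6, C9 and C4, in which the former triple bond C4-C9 is a ring bond. The allyl group stays on N2, the side chain stays on C9, and the hydrogen stays on C4.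

One set of geometries, from the gas phase, serves both media; every barrier below is an electronic energy at B3LYP-D3(BJ)/def2-SVP; two barriers that lie 1.0 kcal/mol or less apart count as too close to call; the zero of both barriers is the separated molecules.

The methoxymethyl member comes to a barrier of 14.5 kcal/mol in the gas phase, the ethoxy member to one of 13.0 kcal/mol: the ethoxy member has the lower one, by 1.5 kcal/mol.

The barriers in a conductor-like polarizable continuum model of acetonitrile are 16.3 kcal/mol for the methoxymethyl member and 14.7 kcal/mol for the ethoxy member; the ethoxy member's is the lower by 1.6 kcal/mol.

The barriers move by +1.8 kcal/mol for the methoxymethyl member and by +1.7 kcal/mol for the ethoxy member between the gas phase and the conductor-like model of acetonitrile; with its sign, as the ethoxy member's barrier less the methoxymethyl member's, the gap reads -1.5 kcal/mol and then -1.6 kcal/mol: a move of 0.1 kcal/mol.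

Across 420 counted pairs of 327 reactions in this class, barriers move by 2.0 kcal/mol in the median, gaps by 0.3 kcal/mol, each taken without its sign; in eight of ten pairs the gap moves by 0.8 kcal/mol at most; 226 of the pairs have a gap that is called in the gas phase: in the conductor-like model of acetonitrile the order is kept in 185 of these, turned round in none and too close to call in 41; this pair is one of those counted.

As for a further pair of this class, the estimate of the gap in the conductor-like model of acetonitrile is the gap in the gas phase, to within 0.8 kcal/mol in eight cases of ten; against a gap's 0.3 kcal/mol, a barrier's own median move is 2.0 kcal/mol: twice as much or more; the 0.8 kcal/mol comes from the spread of the gaps' moves and holds nothing of the error of the continuum model.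

Worked on this pair: a move of 0.1 kcal/mol, within the 0.8 kcal/mol that eight of ten keep; and the order stands: the lower barrier is the ethoxy member's in the gas phase and in the conductor-like model of acetonitrile.

How often such an estimate holds was counted on some computed cases of the class; for further cases it may hold less often.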